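`Fc1ccccc1/[CH:6]=[CH:2]\[CH2:7][O:3][CH:5]=[CH2:1]>>Fc1ccccc1[C@H:6]([CH2:1][CH:5]=[O:3])[CH:2]=[CH2:7]`

`N#CC/[CH:6]=[CH:2]\[CH2:7][O:3][CH:5]=[CH2:1]>>N#CC[C@@H:6]([CH2:1][CH:5]=[O:3])[CH:2]=[CH2:7]`

Each of the two reactions drawn here, read from left to right, is a Claisen-type [3,3]-sigmatropic rearrangement of an allyl vinyl or allyl aryl ether, sulfide or amine.

The single change between the two structures lies on C6: the 2-fluorophenyl member carries a benzene ring there, with fluorine on the ring carbon next to the point of attachment, and the cyanomethyl member carries a methylene group that bears a cyano group. The rest of the two reactants is drawn alike. Each reactant is an ether whose oxygen, O3, joins a vinyl group to an allyl group. The vinyl group has its double bond between C1 and C5, with C5 on O3. The allyl group runs from C7, on O3, through C2 to C6, with its double bond between C2 and C6. In both reactions a new bond forms between C1 and C6, and the O3-C7 bond breaks. C5-O3 and C7-C2 each rise to a double bond, while C1-C5 and C2-C6 each drop to a single bond. The changed group thus stands directly on an atom that gains a bond. Each product is an aldehyde, with C5 and O3 as its carbonyl group. C1 is a methylene link from C5 to C6, and C6 also bears hydrogen, the changed group and a terminal vinyl group made up of C2 and C7.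

All barriers here are electronic energies in the gas phase; which barrier is the lower is said only for gaps over 1.0 kcal/mol; a barrier means, for both members, the height above the reactant at its lowest located minimum; the geometries come from B3LYP-D3(BJ)/def2-SVP for both levels.

For the 2-fluorophenyl member the barrier at M06-2X/def2-TZVP is 36.6 kcal/mol, for the cyanomethyl member it is 34.2 kcal/mol; the cyanomethyl member's is the lower by 2.4 kcal/mol.

The barriers at ωB97M-V/def2-TZVP are 35.5 kcal/mol for the 2-fluorophenyl member and 33.3 kcal/mol for the cyanomethyl member: the cyanomethyl member has the lower barrier, by 2.2 kcal/mol.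

From M06-2X/def2-TZVP to ωB97M-V/def2-TZVP the 2-fluorophenyl member's barrier moves by -1.1 kcal/mol and the cyanomethyl member's by -0.9 kcal/mol; with its sign, as the cyanomethyl member's barrier less the 2-fluorophenyl member's, the gap reads -2.4 kcal/mol and then -2.2 kcal/mol: a move of 0.2 kcal/mol.

With 1,459 pairs of 1,490 reactions of this class counted, by size, the median move is 1.2 kcal/mol for a barrier and 0.2 kcal/mol for a gap, and eight gaps of ten move by 0.4 kcal/mol or less; the order that is called at M06-2X/def2-TZVP, in 820 pairs, stands at ωB97M-V/def2-TZVP in 753, is turned round in none and is too close to call in 67; this pair is among those counted.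

Turning to a further pair of the class, the estimate of the gap at ωB97M-V/def2-TZVP is the gap at M06-2X/def2-TZVP, to within 0.4 kcal/mol in eight cases of ten; a barrier by itself moves by 1.2 kcal/mol in the median, at least twice as far as a gap (0.2 kcal/mol); how true either level is lies outside these numbers.

This pair's own move of the gap, 0.2 kcal/mol, lies within the 0.4 kcal/mol that covers eight cases of ten; and the order stands: the lower barrier is the cyanomethyl member's at M06-2X/def2-TZVP and at ωB97M-V/def2-TZVP.

How often such an estimate holds was counted on some computed cases of the class; for further cases it may hold less often.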